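`CC(C)[C:8]#[N+:5][O-:1].Cl[CH:6]=[CH2:7]`

We have two bonds to make, C8-C7 and O1-C6, and the drawing shows no bond that breaks outright. Let us put the whole step on the board: `CC(C)[C:8]#[N+:5][O-:1].Cl[CH:6]=[CH2:7]>>CC(C)[C:8]1=[N:5][O:1][C@@H:6](Cl)[CH2:7]1`. The step drawn here, read from left to right, is a 1,3-dipolar cycloaddition of a nitrile oxide to an alkene.

Take the left side atom by atom. In `CC(C)[C:8]#[N+:5][O-:1]`, C8 carries the isopropyl group and is joined to N5, and N5 is joined to O1. N5 bears a formal positive charge and O1 a formal negative one. In `Cl[CH:6]=[CH2:7]`, C6 carries the chlorine and C7 is the methylene end, and the two are joined by a double bond.

Now the right side, `CC(C)[C:8]1=[N:5][O:1][C@@H:6](Cl)[CH2:7]1`. Its ring has five members, and reading round it we meet C8, N5, O1, C6 and C7, with C7 closing back onto C8. The formal charges are gone. C8-N5 is drawn triple on the left and double on the right. C7-C6 drops to a single bond. The isopropyl group stays on C8 and the chlorine stays on C6. So the new bond from C8 goes to the methylene end, and the new bond from O1 goes to the carbon with the chlorine.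

Two matters stand open, the place of the transition state and the order of the two new bonds, and the path takes us to both. For the numbers on that path, here the level is B3LYP-D3(BJ)/def2-SVP in the gas phase, energies are told in electronic energy and a barrier is measured from the complex of the two partners, save where something else is named. Bond orders are Wiberg bond orders in the IAO basis.

We begin by watching the pairs C8 and C7, O1 and C6. 24% of the way along the stretch of the path in which the bonds change, the electronic energy at B3LYP-D3(BJ)/def2-SVP in the gas phase lies 15.5 kcal/mol above the complex of the two partners; C8-C7 measures 2.23 Å (bond order 0.24), O1-C6 measures 2.45 Å (0.16).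

Where does the transition state lie? The transition state is reached at 30% of the stretch of the path in which the bonds change. Judged by how far the bond changes have come at the transition state, 26% on average (under 40% early, over 60% late), the transition state is early; the per cent of the stretch says where it lies on the way, which is another measure. The climb to it comes out as a barrier of 16.0 kcal/mol at B3LYP-D3(BJ)/def2-SVP in the gas phase, in electronic energy, above the complex of the two partners. Alongside it the calculation offers a barrier of 18.3 kcal/mol at ωB97M-V/def2-TZVP//B3LYP-D3(BJ)/def2-SVP in the gas phase, in electronic energy, above the complex of the two partners.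

Now the two bonds that form. Do C8-C7 and O1-C6 change together, or one after the other? Along the path O1-C6 lags behind C8-C7. C8-C7 reaches half of its change at 40% of the stretch of the path in which the bonds change, and O1-C6 reaches half of its change at 59% of that stretch. Along the path the bonds change in one stage.

Past the transition state, our eyes stay on the same two pairs, C8 and C7, O1 and C6. 73% of the way along the stretch of the path in which the bonds change, the electronic energy at B3LYP-D3(BJ)/def2-SVP in the gas phase lies 10.6 kcal/mol below the complex of the two partners; C8-C7 measures 1.62 Å (bond order 0.91), O1-C6 measures 1.94 Å (0.65). From the point at 73% of that stretch the energy has 29.2 kcal/mol yet to fall to the minimum at the product end of the path. Across the step the calculation finds a reaction energy of -39.8 kcal/mol at B3LYP-D3(BJ)/def2-SVP in the gas phase, in electronic energy, between the minima at the two ends of the path. B3LYP-D3(BJ)/def2-SVP puts this step's reaction energy too high: on the same geometries ωB97M-V/def2-TZVP gives -48.2 kcal/mol.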